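`[F:1][C:3][F:5].Fc1ccc([C:4]#[C:7]c2ccccc2)cc1`

C3 carries two fluorine atoms, F1 and F5, and nothing else. C4 and C7 are joined by a triple bond; C4 bears a para-fluorophenyl ring and C7 a phenyl ring. The reaction is `[F:1][C:3][F:5].Fc1ccc([C:4]#[C:7]c2ccccc2)cc1>>Fc1ccc([C:4]2=[C:7](c3ccccc3)[C@@:3]2([F:1])[F:5])cc1`. Two bonds form, C3-C4 and C3-C7, and they close a three-membered ring. The step drawn here, read from left to right, is an addition of a singlet carbene to an alkyne (a cyclopropene forms).

From the structures one would expect the two fluorines to feed lone-pair density into the empty p orbital of C3. The forecaster reasoned that this would make the carbene a sluggish electrophile and raise the barrier. The aryl rings on C4 and C7 should make the alkyne a better nucleophile toward the empty orbital, and they should stabilise developing partial charges. The forecaster weighed these effects and expected a real barrier of moderate height. It expected a strongly downhill reaction as well. It reasoned that fluorine stabilisation of the carbene would hold the release of energy back, and that the new ring would cost energy too.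

To put figures on the step, barriers are counted from the separated molecules; unless something else is named they are given in electronic energy, in the gas phase, at ωB97M-V/def2-TZVP//B3LYP-D3(BJ)/def2-SVP. The saddle point stands at a 6.2 kcal/mol barrier in electronic energy above the separated molecules at ωB97M-V/def2-TZVP//B3LYP-D3(BJ)/def2-SVP in the gas phase. The blind forecast of 13.0 kcal/mol for the barrier in electronic energy above the separated molecules at ωB97M-V/def2-TZVP//B3LYP-D3(BJ)/def2-SVP in the gas phase lies 6.8 kcal/mol over the calculated value.

The same saddle point carries other numbers in other kinds of energy. Zero-point energy enters first, with a 7.1 kcal/mol barrier in electronic energy with zero-point energy above the separated molecules at ωB97M-V/def2-TZVP//B3LYP-D3(BJ)/def2-SVP in the gas phase. The enthalpy of activation is the heat taken up in going from the starting point to the saddle point, with vibrational and thermal terms included beside the electronic energy. The calculation has a 6.7 kcal/mol barrier in enthalpy above the separated molecules at ωB97M-V/def2-TZVP//B3LYP-D3(BJ)/def2-SVP in the gas phase. The harmonic treatment of free energy gives a 17.5 kcal/mol barrier in free energy (harmonic, 1 atm) above the separated molecules at ωB97M-V/def2-TZVP//B3LYP-D3(BJ)/def2-SVP in the gas phase. With the low modes treated after Grimme, the figure is an 18.6 kcal/mol barrier in free energy (low modes after Grimme, 1 atm) above the separated molecules at ωB97M-V/def2-TZVP//B3LYP-D3(BJ)/def2-SVP in the gas phase. A change of standard state then leaves a 15.6 kcal/mol barrier in free energy (harmonic, 1 M) above the separated molecules at ωB97M-V/def2-TZVP//B3LYP-D3(BJ)/def2-SVP in the gas phase for the harmonic treatment. For the Grimme treatment it leaves a 16.7 kcal/mol barrier in free energy (low modes after Grimme, 1 M) above the separated molecules at ωB97M-V/def2-TZVP//B3LYP-D3(BJ)/def2-SVP in the gas phase.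

The count can also start elsewhere, at the minimum where the two partners already lie side by side at the reactant end of the path. From that zero the step has a 9.1 kcal/mol barrier in electronic energy above the complex of the two partners at ωB97M-V/def2-TZVP//B3LYP-D3(BJ)/def2-SVP in the gas phase. The enthalpy from the same zero shows an 8.3 kcal/mol barrier in enthalpy above the complex of the two partners at ωB97M-V/def2-TZVP//B3LYP-D3(BJ)/def2-SVP in the gas phase. The free energy with low modes after Grimme shows a 10.4 kcal/mol barrier in free energy (low modes after Grimme, 1 atm) above the complex of the two partners at ωB97M-V/def2-TZVP//B3LYP-D3(BJ)/def2-SVP in the gas phase.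

What remains is where the step leads, which is the closed ring. The step has a reaction energy of -52.0 kcal/mol in electronic energy between the separate, relaxed molecules of the two sides at ωB97M-V/def2-TZVP//B3LYP-D3(BJ)/def2-SVP in the gas phase. The blind forecast of -40.0 kcal/mol for the reaction energy in electronic energy between the separate, relaxed molecules of the two sides at ωB97M-V/def2-TZVP//B3LYP-D3(BJ)/def2-SVP in the gas phase lies 12.0 kcal/mol over the calculated value. The path shows a reaction energy of -49.1 kcal/mol in electronic energy between the minima at the two ends of the path at ωB97M-V/def2-TZVP//B3LYP-D3(BJ)/def2-SVP in the gas phase. The path also has a reaction energy of -52.6 kcal/mol in electronic energy between the minima at the two ends of the path at B3LYP-D3(BJ)/def2-SVP in the gas phase.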